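What happens in this ring closure, and how high is its barrier?

Let us begin with the groups on the reacting atoms, and here is the reaction as drawn: `C[Si](C)(C)C/[N:9]=[C:4](\C)[N-:6][N+:1]#[C:5]C>>C[Si](C)(C)C[n:9]1[c:5](C)[n:1][n:6][c:4]1C`. Walk along the chain from one end to the other. N9 carries a methylene group, and that methylene carries a trimethylsilyl group. N9 is joined by a double bond to C4, which bears a methyl group. C4 is joined by a single bond to N6, which bears the formal negative charge. N6 is joined to N1, which bears the formal positive charge. N1 is joined by a triple bond to C5, and C5 bears the other methyl group. The reactant is therefore an open chain of five atoms, with a nitrogen at one end and a carbon at the other.

Now take the product, `C[c:4]1[n:6][n:1][c:5](C)[n:9]1C[Si](C)(C)C`. Its ring has five members as drawn, three nitrogens and two carbons. Neither formal charge remains. What has to happen between the two structures? The two ends of the chain must meet, and C5-N9 forms as the one new bond of the step. No bond breaks as drawn. N9 keeps its methylene group and takes C5 as a new neighbour, so in one drawing of the ring it has three single bonds. That same drawing has two double bonds in the ring, one at C4 and one at C5. The whole change is thus a single closure, with the remaining bonds of the chain changing their order.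

Energies are electronic, at B3LYP-D3(BJ)/def2-SVP; the barrier is counted from the minimum at the reactant end of the path; each number in a solvent rests on single points at the gas-phase geometries and is set against the gas phase; 0.5 kcal/mol or less counts as about the same. In the calculation, the closure of this chain has a barrier of 4.6 kcal/mol in the gas phase. The conductor-like model raises the barrier by 0.3 kcal/mol in acetonitrile and raises it by 0.2 kcal/mol in toluene: both count as about the same as in the gas phase. SMD raises the barrier by 0.4 kcal/mol in acetonitrile and raises it by 0.5 kcal/mol in toluene: both count as about the same as in the gas phase. Which of the two continuum models is used, the conductor-like one or SMD, moves the barrier by no more than 0.5 kcal/mol for either solvent. The charges are IAO charges. The labelled atoms are N9 with its silylmethyl group, C4 and C5 with their methyl groups, and N6 and N1 between them; at these atoms C5-N9 forms, N6-C4 rises to a double bond, C4-N9 drops to a single bond, and C5-N1 goes from a triple to a double bond. Signs aside, the labelled atoms bear about as much charge at the transition state as at the reactant end of the path. Of every 100 steps computed alike whose labelled atoms bear about as much charge, signs aside, at the transition state, acetonitrile in the conductor-like model lowers the barrier in 46, leaves it about the same in 36 and raises it in 18: this step is one of the 36 with about the same barrier; in SMD acetonitrile leaves this step's barrier about the same.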